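A: In `CN(CCN(CC#C)C)C[C:5]#[CH:1].C1CC([N:7]=[N+:4]=[N-:9])CCC1>>[n:4]1[n:7]([cH:1][c:5](CN(CCN(C)CC#C)C)[n:9]1)C1CCCCC1`, C1 carries one hydrogen and C5 carries a methylene group bound to a tertiary amine nitrogen. On the azide, N7 carries the cyclohexyl ring, N9 is the terminal nitrogen and N4 stands between them.

B: And the change itself?

A: The reaction is a cycloaddition of an azide to a terminal alkyne that gives the 1,4-triazole. Two bonds form, C1-N7 and C5-N9.

B: What would a forecast from the drawing say about the cost?

A: The forecaster saw the drawings, the changing bonds, the method and the questions, and no number. The forecaster reasoned that the azide and the alkyne must both bend before bonding repays the effort.

B: Would anything on the structures ease that?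

A: The forecaster argued that the alkyl groups on both partners should do little to activate the step. It also expected a barrier counted from the bound partners to stand above one counted from the separated species.

B: And what would the drawing say about the two new bonds?

A: Two effects were expected to oppose each other. The forecaster reasoned that C1 could approach closely, but N7 would be the less ready end with its cyclohexyl group. It expected N9 to bond more readily because it mistook that open end for the nucleophilic one, which in an azide is the substituted nitrogen, here N7. On that premise, it judged the preference of the open azide end to be slightly stronger, so C5-N9 should be a little shorter than C1-N7.

B: Now the saddle point.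

A: The optimised structure has 2.16 Å for C1-N7 and 2.07 Å for C5-N9 in the transition state. The forecast of 2.18 Å for C1-N7 proved 0.02 Å too long. The forecast of 2.10 Å for C5-N9 ended up 0.03 Å too long.

B: How far have the bonds changed there?

A: Wiberg bond orders and charges are from GFN2-xTB. The saddle point has C1-N7 with a bond order of 0.26 at the saddle and C5-N9 with a bond order of 0.30. The same structure carries C1-C5 with a bond order of 2.56, N7-N4 with a bond order of 1.49 and N4-N9 with a bond order of 2.02.

B: How high is the climb?

A: Behind energies and coordinates stands the neural network potential OrbMol v2. The potential approximates ωB97M-V/def2-TZVPD. A small network taught on related steps at the potential's target DFT level corrected both geometries and energies. The measure is gas-phase electronic energy, from the complex of the two partners. The computation returns a barrier of 24.8 kcal/mol. The blind forecast of 22.0 kcal/mol for the barrier was 2.8 kcal/mol too low. The start is one located arrangement of the partners, in one conformer, which need not be the lowest.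

B: And the product side?

A: For the triazole product, the computed result is an energy of reaction of -69.9 kcal/mol between the path's two minima.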